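Look at the board with me: `C(c1ccc(cc1)C(O)=O)n1c(nc([c:9]1[Cl:7])CO)CCCC.C[NH:3]C>>c1(ccc(cc1)Cn1[c:9](c(CO)nc1CCCC)[NH+:3](C)C)C(O)=O.[Cl-:7]`. The forecaster thought the ring would be a poor partner for the amine. What did it see in that ring? The forecaster reasoned that an imidazole ring was electron rich and that the alkylated nitrogen beside C9 fed its lone pair into the pi system. Help should come only from the other ring nitrogen, and that nitrogen should be badly placed to take up negative charge from attack at C9.

In kind, the step is an attack by a neutral amine on a chlorine-bearing heteroaryl carbon. You can read the rest off the drawing yourself. C9-N3 forms and C9-Cl7 breaks. On the left you have two neutral molecules; on the right you have a chloride anion and a cation whose ring-bound nitrogen carries one hydrogen and two methyl groups.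

What would that change of charge cost? The forecaster reasoned that neutral reactants must separate charge and that only the mutual attraction of the two ions would stabilise it. It expected that cost and a free energy penalty for bringing two molecules together to go into the barrier.

And what of the two bonds? At the saddle point C9-N3 should be largely formed and should remain stretched beyond a normal single bond. C9-Cl7 should be heavily elongated because chloride should leave substantially before the ring could recover. Cover the next lines for a moment and make your own estimate, then read on.

The origin of both energies and geometries is the neural network potential OrbMol v2. Counting starts at the separate molecules, in gas-phase free energy (low modes treated after Grimme, 298 K, 1 atm), except where stated.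

How high is the climb? The calculation gives this step a 48.2 kcal/mol barrier. The blind forecast of 51.0 kcal/mol for the barrier ended up 2.8 kcal/mol too high. The path was followed from one starting conformer.

Now look inside the saddle point. Charges and Wiberg bond orders come from GFN2-xTB. Where has the charge gone? The dimethylamine has given up charge at the transition state, and the substrate has taken up charge at the saddle point. What about the two bonds you read off the drawing? The saddle point shows a bond order of 0.45 for C9-N3 at the saddle point and a bond order of 0.70 for C9-Cl7.

Next come the distances, and you can take the new bond on its own. The optimised structures have C9-N3 measuring 1.44 Å at the path's end and C9-N3 measuring 1.83 Å in the transition structure. The forecast of 1.65 Å for C9-N3 turned out 0.18 Å too short.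

Then turn to the bond to chlorine, where the computed structures show C9-Cl7 measuring 1.71 Å at the reactant end and C9-Cl7 measuring 1.98 Å in the transition state. The guess of 2.40 Å for C9-Cl7 was 0.42 Å too long. The potential was trained to match ωB97M-V in def2-TZVPD. To agree with DFT on like steps, the energy of the saddle point was lowered by three tenths of a kcal/mol.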